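`CC[N:8]1[CH2:7][CH2:4][C:3]1=O>>CC[N:8]=[C:3]=O.[CH2:7]=[CH2:4]`

`N#Cc1ccc([N:8]2[CH2:7][CH2:4][C:3]2=O)cc1>>N#Cc1ccc([N:8]=[C:3]=O)cc1.[CH2:7]=[CH2:4]`

Read from left to right, both reactions drawn here are of one class: each is a [2+2] cycloreversion of a beta-lactam to an alkene and an isocyanate.

The ring is common to both. The ethyl member and the 4-cyanophenyl member each start from a four-membered ring of one nitrogen and three carbons, one of those carbons a carbonyl carbon. Going round the ring as drawn, N8 carries C7, C7 carries C4, C4 carries the carbonyl carbon C3, and C3 closes back onto N8. C7 and C4 are plain methylene carbons. In both members the ring comes apart at two bonds: C4-C3 breaks and C7-N8 breaks. No bond forms between atoms that were apart in the starting ring. C4-C7 rises to a double bond, and N8-C3 rises to a double bond, while the oxygen stays on C3. The one change between the two members is the group on N8. In the ethyl member that group is a two-carbon chain; in the 4-cyanophenyl member it is a benzene ring with a cyano group at the para position. Either way the group sits directly on a reacting atom, one that loses its bond to C7. C7 and C4 leave as ethylene. N8, C3 and the oxygen stay with the group as an isocyanate: ethyl isocyanate from the ethyl member, 4-cyanophenyl isocyanate from the 4-cyanophenyl member.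

The barriers are given in electronic energy, all of them at B3LYP-D3(BJ)/def2-SVP; gaps of 1.0 kcal/mol or less are left uncalled; the energies in both media rest on the geometries optimised in the gas phase; either member's barrier starts from the reactant at its lowest located minimum.

In the gas phase one finds a barrier of 58.6 kcal/mol for the ethyl member and of 57.9 kcal/mol for the 4-cyanophenyl member; the gap, 0.7 kcal/mol, is too close to call.

In a conductor-like polarizable continuum model of toluene the calculation gives 59.4 kcal/mol for the ethyl member and 58.0 kcal/mol for the 4-cyanophenyl member; between the two lies a gap of 1.4 kcal/mol, the 4-cyanophenyl member being the lower.

Between the gas phase and the conductor-like model of toluene the two barriers move by +0.8 kcal/mol (the ethyl member) and +0.1 kcal/mol (the 4-cyanophenyl member): the gap (the 4-cyanophenyl member's barrier less the ethyl member's) goes from -0.7 kcal/mol to -1.4 kcal/mol and so moves by 0.7 kcal/mol.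

Over 41 counted pairs, made of 32 reactions of this class, a single barrier moves by a median of 0.4 kcal/mol, the gap of a pair by a median of 0.5 kcal/mol, signs left aside; eight of ten gaps stay within 0.7 kcal/mol; of the 12 pairs whose gap is called in the gas phase, the order in the conductor-like model of toluene is the same in 12, the reverse in none and too close to call in none; this pair is one of those counted.

If a further pair of this class is in question, carry the gap over from the gas phase to the conductor-like model of toluene unchanged and allow 0.7 kcal/mol, which covers eight cases of ten; the barriers themselves move no further in this class: 0.4 kcal/mol in the median against 0.5 kcal/mol; none of these numbers says how accurate the continuum model is.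

This pair's own move of the gap, 0.7 kcal/mol, lies within the 0.7 kcal/mol that covers eight cases of ten; and an order that cannot be called in the gas phase is called in the conductor-like model of toluene: the lower barrier is the 4-cyanophenyl member's.

How often such an estimate holds was counted on some computed cases of the class; for further cases it may hold less often.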